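`[CH2:8]1[CH:2]([CH2:3][CH2:1][NH:5][CH2:4]1)[c:7]1[nH]c(c2c(n(-c3ccccc3)nc2c1)N)=O`

The saturated ring C3-C1-N5-C4-C8-C2 is the part that moves, and you asked what that ring pays for its motion. Here is the whole molecule: `[CH2:8]1[CH:2]([CH2:3][CH2:1][NH:5][CH2:4]1)[c:7]1[nH]c(c2c(n(-c3ccccc3)nc2c1)N)=O`. N5 carries H5, and C2 carries, through C7, a pyridone ring fused to a pyrazole that bears an amino group and a phenyl group.

The motion is a piperidine ring moving out of its chair. In the chair, H5 on N5 is axial and C7 on C2 is equatorial. Both geometries and energies were obtained with OrbMol v2 (a neural network potential).

The forecaster, given only the drawing and the motion, treated the ring as a slightly softer cousin of cyclohexane, reasoning that the nitrogen, carrying only a hydrogen, and its lone pair removed some eclipsing strain on the way through the half-chair-like barrier. H5 started axial, which the forecaster took for the slightly less favoured orientation at nitrogen in a gas-phase chair, and that already raised the start a little and trimmed both energies. H5 was also small, the forecaster reasoned, adding little strain in the twisted form and letting the nitrogen adjust its pyramid easily. The large heteroaromatic group on C2 could sit pseudo-equatorial in the twist-boat, the forecaster judged, clear of severe flagpole contact and paying only a little gauche and eclipsing crowding with C3 and C8. A small rotation of that group was expected to relieve its contact with the ring. No strong hydrogen bond or through-space attraction from the distant nitrogen was expected to rescue the twisted form.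

Now the calculation. A chair lies at the start and a twist-boat at the end. The total pucker of the ring goes from 0.55 Å in the chair to 0.60 Å at the saddle and to 0.80 Å in the twist-boat. The total of the bond angles around N5 reads 350° at the transition state, against about 330° in the chair and about 335° in the twist-boat. Gas-phase electronic energy is meant, counted from the starting minimum. The ring makes a climb of 11.4 kcal/mol to the saddle point. The barrier is that of a single initial conformer. The forecast of 10.5 kcal/mol for the barrier turned out 0.9 kcal/mol too low. The potential mimics ωB97M-V/def2-TZVPD. The second minimum sits 5.4 kcal/mol above the first. From that minimum the ring faces a return barrier of 6.0 kcal/mol. On the end minus the start the forecaster named 5.5 kcal/mol, which is 0.1 kcal/mol too high. The step stops short of the inverted chair, which was left out.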